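`COc1ccc([C:9]2=[C:5](C)[CH2:3]S[CH2:4]2)cc1>>COc1ccc(-[c:9]2[c:5](C)[cH:3]s[cH:4]2)cc1.[H][H]`

`COC(=O)O[C:9]1=[C:5](C)[CH2:3]S[CH2:4]1>>COC(=O)O[c:9]1[c:5](C)[cH:3]s[cH:4]1.[H][H]`

The two reactions drawn here belong to one class: read from left to right, each is a loss of dihydrogen from a five-membered ring (a 1,4-elimination across the ring).

The single change between the two structures is the group on C9: the 4-methoxyphenyl member carries there a benzene ring with a methoxy group at its para position, joined through a ring carbon, and the methoxycarbonyloxy member carries a methyl carbonate group, joined through an oxygen atom. The rest of the reactant is common to both. Each is a dihydrothiophene, a five-membered ring of C3, sulfur, C4, C9 and C5, in which sulfur links the two methylene carbons C3 and C4, a double bond joins C5 and C9, and C5 bears a methyl group. In both reactions H3-C3 and C4-H4 break and H3-H4 forms, so each methylene carbon gives up one hydrogen. In the same step, C3-C5 and C9-C4 gain double-bond character and C5-C9 drops to a single bond. The changed group stands on C9, next to C4, and no bond within that group forms or breaks. The products are dihydrogen and a thiophene that retains the methyl group on C5 and the varied group on C9.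

The two barriers have the same kind of zero: the reactant at its lowest located minimum; both kinds of energy rest on the geometries computed at B3LYP-D3(BJ)/def2-SVP, and the harmonic frequencies are computed there too; the level B3LYP-D3(BJ)/def2-SVP and the gas phase apply to every barrier here; a gap is called only where it is larger than 1.0 kcal/mol; for the free energies every molecule counts as an ideal gas at 1 atm and 298.15 K. In electronic energy the barrier is 59.6 kcal/mol for the 4-methoxyphenyl member and 61.9 kcal/mol for the methoxycarbonyloxy member; the gap is 2.3 kcal/mol, and the lower barrier is the 4-methoxyphenyl member's. In free energy, the 4-methoxyphenyl member has a barrier of 55.8 kcal/mol and the methoxycarbonyloxy member one of 57.6 kcal/mol; the 4-methoxyphenyl member's is the lower by 1.8 kcal/mol. Between electronic energy and free energy the two barriers move by -3.8 kcal/mol (the 4-methoxyphenyl member) and -4.3 kcal/mol (the methoxycarbonyloxy member); the methoxycarbonyloxy member's barrier less the 4-methoxyphenyl member's makes a gap of +2.3 kcal/mol before the change and of +1.8 kcal/mol after, a move of 0.5 kcal/mol. Over 245 counted pairs, made of 213 reactions of this class, the same change of the kind of energy moves a barrier by 4.0 kcal/mol in the median and a pair's gap by 0.3 kcal/mol, sizes without sign; eight of ten gaps move by 0.6 kcal/mol or less; the order that is called in electronic energy, in 72 pairs, stands in free energy in 52, is turned round in none and is too close to call in 20; this pair is among those counted. Should a further pair of this class come up, the gap in electronic energy carries over to free energy as it is, within 0.6 kcal/mol in eight cases of ten; the barriers themselves move at least twice as far: 4.0 kcal/mol in the median against 0.3 kcal/mol; these numbers leave aside how near the harmonic treatment comes to the truth. This pair's gap moves by 0.5 kcal/mol, within the allowance of 0.6 kcal/mol; the order of the two holds, with the 4-methoxyphenyl member the lower in electronic energy as in free energy.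

How often such an estimate holds was counted on some computed cases of the class; for further cases it may hold less often.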